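Look at the bonds in `[OH+]=C([C:6](Cl)=[CH2:3])/[CH:4]=[CH:1]/C(F)(F)F>>OC1=[CH:4][C@H:1](C(F)(F)F)[CH2:3][C+:6]1Cl`: C3-C1 forms, C3-C6 drops to a single bond, and C4-C1 drops to a single bond, while nothing is drawn as breaking apart. What does that do to the skeleton? The open chain carries a chlorine on C6 and a trifluoromethyl group on C1, and C3 is a methylene end. The product holds a five-membered carbon ring. The formal positive charge stands on oxygen in the reactant and on C6 in the product, where the oxygen belongs to a hydroxyl group. C4 is joined by a double bond in the product to the carbon bearing that hydroxyl group.

As drawn, from left to right, this step is a Nazarov cyclisation.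

Now, what is open? How high is the saddle point above the reactant? Does that height stay put when you quote another kind of energy? Does it stay put at another level of theory? Keep those three questions in mind.

Before any energy, fix the convention: the level is ωB97M-V/def2-TZVP//B3LYP-D3(BJ)/def2-SVP in the gas phase and the energies are given in electronic energy, unless something else is named; a barrier is counted from the reactant at its lowest located minimum.

How high, then? The calculation gives a barrier of 20.5 kcal/mol in electronic energy above the reactant at its lowest located minimum at ωB97M-V/def2-TZVP//B3LYP-D3(BJ)/def2-SVP in the gas phase. That is your starting point, and the same saddle point can now be quoted in other currencies.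

Zero-point energy is the vibrational energy that a molecule keeps even in its lowest vibrational state. With that term included, the step carries a barrier of 19.9 kcal/mol in electronic energy with zero-point energy above the reactant at its lowest located minimum at ωB97M-V/def2-TZVP//B3LYP-D3(BJ)/def2-SVP in the gas phase. What about enthalpy? Here the computed step has a barrier of 19.4 kcal/mol in enthalpy above the reactant at its lowest located minimum at ωB97M-V/def2-TZVP//B3LYP-D3(BJ)/def2-SVP in the gas phase. And free energy? The step shows a barrier of 20.7 kcal/mol in free energy (harmonic, 1 atm) above the reactant at its lowest located minimum at ωB97M-V/def2-TZVP//B3LYP-D3(BJ)/def2-SVP in the gas phase. Now treat the low modes differently, and you find a barrier of 20.5 kcal/mol in free energy (low modes after Grimme, 1 atm) above the reactant at its lowest located minimum at ωB97M-V/def2-TZVP//B3LYP-D3(BJ)/def2-SVP in the gas phase.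

What remains is the standard state. The harmonic free energy comes out as a barrier of 20.7 kcal/mol in free energy (harmonic, 1 M) above the reactant at its lowest located minimum at ωB97M-V/def2-TZVP//B3LYP-D3(BJ)/def2-SVP in the gas phase. With the low modes treated that other way, the step has a barrier of 20.5 kcal/mol in free energy (low modes after Grimme, 1 M) above the reactant at its lowest located minimum at ωB97M-V/def2-TZVP//B3LYP-D3(BJ)/def2-SVP in the gas phase.

Now leave the geometries alone and return to electronic energy. What do other levels give? With the saddle point and the minima on both sides kept as optimised at B3LYP-D3(BJ)/def2-SVP, the barrier in electronic energy above the reactant at its lowest located minimum in the gas phase comes to 20.9 kcal/mol at B3LYP-D3(BJ)/def2-SVP, 20.8 kcal/mol at B3LYP/6-31G(d), 20.4 kcal/mol at B3LYP-D3(BJ)/def2-TZVP, 19.9 kcal/mol at M06-2X/6-31G(d) and 20.5 kcal/mol at ωB97M-V/def2-TZVP.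

How far does each one sit from the geometry's own level? In electronic energy in the gas phase, the change from B3LYP-D3(BJ)/def2-SVP to B3LYP/6-31G(d)//B3LYP-D3(BJ)/def2-SVP moves the barrier, counted from the reactant at its lowest located minimum, by 0.1 kcal/mol, which counts as about the same. Then, in electronic energy in the gas phase, the change from B3LYP-D3(BJ)/def2-SVP to B3LYP-D3(BJ)/def2-TZVP//B3LYP-D3(BJ)/def2-SVP moves the barrier, counted from the reactant at its lowest located minimum, by 0.5 kcal/mol, which counts as about the same. Finally, in electronic energy in the gas phase, the change from B3LYP-D3(BJ)/def2-SVP to M06-2X/6-31G(d)//B3LYP-D3(BJ)/def2-SVP moves the barrier, counted from the reactant at its lowest located minimum, by 1.0 kcal/mol, which counts as about the same.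

Where does the step lead? The step shows a reaction energy in electronic energy between the minima at the two ends of the path at B3LYP-D3(BJ)/def2-SVP in the gas phase that comes to -17.9 kcal/mol. It has a reaction energy in electronic energy between the minima at the two ends of the path at ωB97M-V/def2-TZVP//B3LYP-D3(BJ)/def2-SVP in the gas phase that comes to -19.2 kcal/mol.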